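What is the barrier of the step `[H]/N=[C:6]([C:8](C)=O)/[C:3](O)=[CH:4]/O>>C[C:8](=O)[CH:4](O)[C:3](O)=[C:6]=N`, how far is it corrected, and what margin belongs to a further step of its kind? As drawn, C6 is an imine carbon: it carries a doubly bonded nitrogen with its hydrogen, and it has two carbon neighbours, C8 and C3. C3 and C4 share the carbon-carbon double bond of an enediol, with one hydroxyl group on each of them and a hydrogen on C4. A carbon-carbon bond forms, a carbon-carbon bond breaks, a carbon-carbon single bond becomes a double bond and a carbon-carbon double bond becomes a single bond: this pattern the step shares with the other members of its class, steps that start from one molecule, all from two public data sets, all recomputed at one level. Of a structure only the changing bonds, and which of them have an atom in common, decide on membership; 10 non-hydrogen atoms is the largest member's size.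

The answer starts at C8, the carbonyl carbon of an acetyl group, which bears a methyl group and a doubly bonded oxygen. C6-C8 breaks and C8-C4 forms, and the acetyl group passes from C6 to C4. C3 is the atom bonded to both of these carbons. C3-C6 rises to a double bond, and C3-C4 drops to a single bond. At the saddle point, C3, C4, C6 and C8 form a ring of four atoms. The product is a ketenimine: C6 now stands between two double bonds, one to C3 and one to the nitrogen, and has no third heavy neighbour. C4 is now a saturated carbon bearing the acetyl group.

B3LYP-D3(BJ)/def2-SVP, gas phase, for energies, geometries and harmonic frequencies alike; in this class one molecule passes through the saddle point, and both barriers count from the minimum at the reactant end of the path. To the electronic barrier is added the change in zero-point energy, the energy that a molecule's vibrations keep even at absolute zero. The electronic barrier of this step, 69.4 kcal/mol, becomes 66.8 kcal/mol with zero-point energy: the correction amounts to -2.6 kcal/mol. The class is counted over 812 steps: their median correction is -2.6 kcal/mol, and four in five of them fall between -3.5 kcal/mol and -1.4 kcal/mol; the step told here lies inside that range. The rule to carry over: electronic barrier less 2.6 kcal/mol gives the barrier with zero-point energy, within 1.2 kcal/mol for at least four in five counted steps. For this step the median correction gives 66.8 kcal/mol, the computed barrier 66.8 kcal/mol: a gap of 0.0 kcal/mol, inside the margin.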